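Question: for the reaction `CC(C)[C@@:4](C)([CH3:1])[S@@:2](C)=[O:3]>>CC(C)[C:4](C)=[CH2:1].C[S:2][OH:3]`, which bonds change between which atoms, and what barrier does the calculation give for the step?

In the reactant, C4 carries four groups: an isopropyl group, an unlabelled methyl group, the methyl carbon C1 and the sulfur atom S2. C4 bears no hydrogen. S2 carries three groups: C4, a methyl group of its own and O3, which is drawn with a double bond to sulfur. C1 bears three hydrogens, and one of them is named H1. No atom on either side of the reaction is drawn with a formal charge.

The step drawn here, read from left to right, is a sulfoxide syn elimination.

One molecule stands on the left and two stand on the right. The reactant has seven carbon atoms: six of them appear in the alkene and one in the sulfur-containing product. The isopropyl group, the unlabelled methyl group on C4 and the methyl group on S2 keep all their bonds as drawn. Two bonds break and one forms. H1-C1 breaks, and C4-S2 breaks, which separates the sulfur unit from the carbon skeleton. H1-O3 forms, a new bond between the named hydrogen and the oxygen. C1-C4 rises to a double bond.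

What is new in the alkene is that double bond: C1 is now a methylene end with two hydrogens, and C4 bears the isopropyl group, the methyl group and no sulfur. What is new in the second product, a sulfenic acid, is the hydroxyl group: O3 bears the former H1 and is drawn with a single bond to S2, and S2 bears only O3 and its methyl group.

Counted from the reactant at its lowest located minimum; in this class one molecule passes through the saddle point; all at B3LYP-D3(BJ)/def2-SVP, geometries and harmonic frequencies too, as an ideal gas at 298.15 K and 1 atm.

From electronic to Gibbs free energy a barrier adds three changes: zero-point energy, thermal enthalpy, and entropy times minus the temperature.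

The barrier goes from 20.7 kcal/mol in electronic energy to 17.2 kcal/mol in free energy: by -3.5 kcal/mol.

Over 66 counted reactions of the class: a median of -4.0 kcal/mol, -4.8 kcal/mol to -3.1 kcal/mol for four in five; here it lies inside that range.

Taking 4.0 kcal/mol off the electronic barrier of each of these reactions gave the one in free energy to within 0.9 kcal/mol in at least four cases in five: the margin to keep.

20.7 kcal/mol less 4.0 kcal/mol leaves 16.7 kcal/mol; computed: 17.2 kcal/mol; the gap, 0.5 kcal/mol, lies inside the margin. B3LYP-D3(BJ)/def2-SVP puts this step's electronic barrier too low: on the same geometries ωB97M-V/def2-TZVP gives 33.5 kcal/mol.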